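Let us put the step on the board, colleagues, and look at it slowly: `CC1=C(/[C:6]([O:9][CH2:2][CH:7]=[CH2:8])=[CH:1]\C(C)C)[C@H](c2cccs2)NC(N1)=O>>[C:6]([C@@H:1]([CH2:8][CH:7]=[CH2:2])C(C)C)(=[O:9])C1=C(C)NC(=O)N[C@H]1c1cccs1`. On seeing these structures the forecaster thought of a single concerted shift of electrons around C1, C6, O9, C2, C7 and C8. As drawn, the step is a Claisen shift of an allyl enol ether.

We can read the changes off the drawing. In the product C8-C1 is a new bond and C2-O9 is lost. O9-C6 rises to a double bond, and so does C7-C2. C6-C1 becomes a single bond, and so does C8-C7.

Now let us think about the height of the barrier as the forecaster did, with only these drawings to go on. The forecaster reasoned from the unsubstituted parent system in the gas phase. The conjugated ring on C6 should stabilise the developing carbonyl and should lower the barrier somewhat. Against this, the isopropyl group on C1 should hinder the approach of C8 and should cancel part of that gain. The forecaster concluded that the barrier would lie somewhat under that of the parent.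

What about the geometry of the transition state? The forecaster pictured a dissociative transition state. C2-O9 should be clearly stretched there. C8-C1 should stay long because of that dissociative character and the isopropyl group on C1.

We turn to the calculation. The source of both energies and geometries is a neural network potential named OrbMol v2. The zero is the minimum at the start of the path, with gas-phase electronic energy. Let us weigh the two sides of the step against each other before anything else: here we have a reaction energy that comes to -21.9 kcal/mol between the path's two minima. For the saddle point itself the computation returns a 34.6 kcal/mol barrier. The blind forecast of 26.5 kcal/mol for the barrier turned out 8.1 kcal/mol too low. The path was traced from one initial conformer.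

Next we ask what the bonds look like at that saddle point. Wiberg bond orders stem from GFN2-xTB. The two bonds drawn as made and broken carry a bond order of 0.36 for C8-C1 at the saddle point and a bond order of 0.52 for C2-O9. Around C6 the same structure shows a bond order of 1.41 for C6-C1 and a bond order of 1.30 for O9-C6. Around C7 we find a bond order of 1.34 for C7-C2 and a bond order of 1.53 for C8-C7.

Let us write the lengths on the board too, beginning with the bond that breaks. The reactant has a C2-O9 distance of 1.42 Å at the reactant end of the path, and the saddle point has C2-O9 of length 1.82 Å at the saddle. The forecast of 2.00 Å for C2-O9 came out 0.18 Å too long.

Now the bond that forms. The product side has C8-C1 measuring 1.54 Å in the path's last minimum, and the saddle point has C8-C1 of length 2.17 Å in the transition state. The forecast of 2.35 Å for C8-C1 lay 0.18 Å too long. The potential mimics ωB97M-V with def2-TZVPD. A shift fitted to DFT on steps of this kind lowered the energy of the saddle point by three tenths of a kcal/mol.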